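Which groups sit on the reacting atoms in `c1cncc([C:5](=[O:2])[SiH3:9])c1>>c1cncc([C:5][O:2][SiH3:9])c1`? C5 is a carbonyl carbon with three neighbours: O2, held by a double bond; Si9, held by a single bond; and one carbon of a pyridine ring. Si9 carries three hydrogens besides C5. O2 has C5 as its one neighbour.

As drawn, from left to right, this step is a 1,2-shift of silicon from carbon to oxygen in an acylsilane.

What lies beyond C5 on the ring side? The ring has six atoms, one of them nitrogen. A single ring carbon stands between the nitrogen and the ring carbon that carries C5, which places the acylsilane group at the third position of the pyridine. The reacting atoms are all outside the ring, and the ring is drawn the same on both sides of the arrow.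

Which bonds change between the labelled atoms? Si9-O2 forms, Si9-C5 breaks, and C5-O2 drops to a single bond, all in the same step. The three hydrogens stay on Si9, and the bond from C5 to the ring stays in place. Both structures are drawn with no formal charge.

What is new in the product `[SiH3:9][O:2][C:5]c1cccnc1`? Silicon now sits on oxygen: O2 bridges C5 and Si9 through two single bonds. C5 now bears two neighbours, O2 and the ring carbon, which makes it a carbene carbon as drawn.

Electronic energies in the gas phase, barriers from the reactant at its lowest located minimum; both levels on geometries from B3LYP-D3(BJ)/def2-SVP.

+1.4 kcal/mol: by so much this step's barrier moves from B3LYP/def2-SVP, 34.6 kcal/mol, to B3LYP-D3(BJ)/def2-SVP, 36.0 kcal/mol. Eight of ten of the 81 steps of its class computed alike show a move between +0.6 kcal/mol and +2.1 kcal/mol, with a median of +1.3 kcal/mol: this step lies inside that span. The barrier at B3LYP/def2-SVP with the class's median added came within 0.8 kcal/mol of the barrier at B3LYP-D3(BJ)/def2-SVP in eight of ten or more of these steps: allow for as much on a next step of the class. For this step the sum is 35.9 kcal/mol and the barrier at B3LYP-D3(BJ)/def2-SVP 36.0 kcal/mol: 0.1 kcal/mol apart, within the allowance; without the median added the miss is 1.4 kcal/mol; this step is itself among the 81 steps counted.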